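Let us put the step on the board: `COC[S-:2].C[S:4][S:3]C1CC1>>COC[S:2][S:3]C1CC1.C[S-:4]`. On the left, S2 carries the negative charge, and S2 sits on a methylene carbon whose other neighbour is the oxygen of a methoxy group. The disulfide partner has two different ends: S3 carries a cyclopropyl ring, a three-membered ring joined through one of its carbons, and S4 carries a methyl group. On the right, S2 and S3 share a bond, and S4 holds the negative charge with its methyl group. S2-S3 forms and S3-S4 breaks, so one sulfur-sulfur bond is traded for another.

As drawn, from left to right, this step is a thiol-disulfide exchange, in which a thiolate attacks one sulfur of a disulfide and the other sulfur leaves as a thiolate.

This calculation treats one thiolate anion and one disulfide in a continuum model of the solvent, with no explicit solvent molecule and with no thiol or added base.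

We have one saddle point here, and we want to say how high it stands. Which number do we write beside it? How far apart do the kinds of energy place it? What happens when we keep the geometries and change the level, or the medium?

The setting, unless another is named: electronic energy, ωB97M-V/def2-TZVP//B3LYP-D3(BJ)/ma-def2-SVP (with p functions on hydrogen), a conductor-like polarizable continuum model of water, with a barrier measured from the separated molecules; the geometries were optimised in that medium too.

We begin with the bare electronic energy, and there the calculation places a barrier that comes to 11.5 kcal/mol in electronic energy above the separated molecules at ωB97M-V/def2-TZVP//B3LYP-D3(BJ)/ma-def2-SVP (with p functions on hydrogen) in a conductor-like polarizable continuum model of water. Now we walk through the kinds of energy, one at a time. With zero-point energy included, we write a barrier that comes to 11.7 kcal/mol in electronic energy with zero-point energy above the separated molecules at ωB97M-V/def2-TZVP//B3LYP-D3(BJ)/ma-def2-SVP (with p functions on hydrogen) in a conductor-like polarizable continuum model of water. Enthalpy is the next entry, and it stands as a barrier that comes to 12.0 kcal/mol in enthalpy above the separated molecules at ωB97M-V/def2-TZVP//B3LYP-D3(BJ)/ma-def2-SVP (with p functions on hydrogen) in a conductor-like polarizable continuum model of water.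

The free energy of activation is the Gibbs free energy of the saddle point minus that of the separated reactants, at a given temperature and standard state.

Our opening free-energy entry, harmonic throughout, is a barrier that comes to 22.6 kcal/mol in free energy (harmonic, 1 atm) above the separated molecules at ωB97M-V/def2-TZVP//B3LYP-D3(BJ)/ma-def2-SVP (with p functions on hydrogen) in a conductor-like polarizable continuum model of water. The treatment of the low modes is the next thing to change, and the board now carries a barrier that comes to 24.0 kcal/mol in free energy (low modes after Grimme, 1 atm) above the separated molecules at ωB97M-V/def2-TZVP//B3LYP-D3(BJ)/ma-def2-SVP (with p functions on hydrogen) in a conductor-like polarizable continuum model of water. Then we turn to the standard state, where the harmonic column shows a barrier that comes to 20.7 kcal/mol in free energy (harmonic, 1 M) above the separated molecules at ωB97M-V/def2-TZVP//B3LYP-D3(BJ)/ma-def2-SVP (with p functions on hydrogen) in a conductor-like polarizable continuum model of water. The column with the low modes treated shows a barrier that comes to 22.1 kcal/mol in free energy (low modes after Grimme, 1 M) above the separated molecules at ωB97M-V/def2-TZVP//B3LYP-D3(BJ)/ma-def2-SVP (with p functions on hydrogen) in a conductor-like polarizable continuum model of water.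

Now we hold the structures fixed and let the level vary along the board. On the geometries optimised at B3LYP-D3(BJ)/ma-def2-SVP (with p functions on hydrogen), the saddle point's and those of the minima on both sides, the barrier in electronic energy above the separated molecules in a conductor-like polarizable continuum model of water comes to 2.9 kcal/mol at B3LYP-D3(BJ)/ma-def2-SVP (with p functions on hydrogen), 6.9 kcal/mol at PBE0-D3(BJ)/def2-TZVP, 13.1 kcal/mol at ωB97X-D/def2-TZVP and 11.5 kcal/mol at ωB97M-V/def2-TZVP.

Last comes the medium, and each comparison has one form. Going from the gas phase to a conductor-like polarizable continuum model of dichloromethane at B3LYP-D3(BJ)/ma-def2-SVP (with p functions on hydrogen), both on the geometries optimised in a conductor-like polarizable continuum model of water, in electronic energy, raises the barrier, counted from the separated molecules, by 15.8 kcal/mol. The second comparison takes another medium: going from the gas phase to a conductor-like polarizable continuum model of acetonitrile at B3LYP-D3(BJ)/ma-def2-SVP (with p functions on hydrogen), both on the geometries optimised in a conductor-like polarizable continuum model of water, in electronic energy, raises the barrier, counted from the separated molecules, by 17.3 kcal/mol. The third brings us to the medium of the geometry: going from the gas phase to a conductor-like polarizable continuum model of water at B3LYP-D3(BJ)/ma-def2-SVP (with p functions on hydrogen), both on the geometries optimised in a conductor-like polarizable continuum model of water, in electronic energy, raises the barrier, counted from the separated molecules, by 17.6 kcal/mol.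

Where does the step lead? We note a reaction energy that comes to 3.6 kcal/mol in electronic energy between the minima at the two ends of the path at ωB97M-V/def2-TZVP//B3LYP-D3(BJ)/ma-def2-SVP (with p functions on hydrogen) in a conductor-like polarizable continuum model of water. We also note a reaction energy that comes to 2.5 kcal/mol in electronic energy between the minima at the two ends of the path at B3LYP-D3(BJ)/ma-def2-SVP (with p functions on hydrogen) in a conductor-like polarizable continuum model of water.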